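Which bonds change in the step `C[Si](C)(C)O[C:9]1=[CH:1][CH2:2][S:3][CH:6]=[CH:7]1>>C[Si](C)(C)O/[C:9]([CH:1]=[CH2:2])=[CH:7]/[CH:6]=[S:3]`, and what stands at its reacting atoms?

The reactant carries a trimethylsilyloxy group on C9, a ring carbon that is double-bonded to C1 and singly bonded to C7. C1 bears one hydrogen and is joined to C2, a methylene carbon. Next to C2 stands S3, the ring's sulfur, whose other neighbour is C6, which bears one hydrogen and is double-bonded to C7. As drawn, from left to right, this step is a six-electron ring opening of a 2H-thiopyran, in which the bond from sulfur to the saturated ring carbon breaks, to an open-chain thiocarbonyl compound with a cis middle double bond.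

The ring of the reactant has six members, five carbons and one sulfur. The product is an open chain that runs S3, C6, C7, C9, C1, C2, with sulfur at one end and a methylene end at the other. The S3-C2 bond is gone, and no pair of atoms that stood apart in the reactant is bonded in the product. S3-C6 rises to a double bond, the thiocarbonyl group of the product. C2-C1 rises to a double bond, a vinyl group at the far end of the chain. C9-C7 rises to a double bond, and the trimethylsilyloxy group stands on its C9 end. C1-C9 drops to a single bond, and C7-C6 drops to a single bond.

Electronic energies in the gas phase are used throughout; reaction energies are differences between the reactant and the product, each at its lowest located minimum; the geometries come from B3LYP-D3(BJ)/def2-SVP and stay the same at both levels. This step's reaction energy is 6.5 kcal/mol at B3LYP/def2-SVP and 8.0 kcal/mol at B3LYP-D3(BJ)/def2-SVP: the reaction energy shifts by +1.5 kcal/mol. Over 290 counted steps of this class, shifts run from +1.4 kcal/mol to +4.0 kcal/mol in eight cases of ten, with a median of +2.7 kcal/mol; this step is among those counted and lies inside that span. For a further step in this class, the reaction energy at B3LYP-D3(BJ)/def2-SVP is estimated as the one at B3LYP/def2-SVP plus 2.7 kcal/mol, usually to within 1.3 kcal/mol, as far as that span reaches from the median; such a margin covers the move from one level to the other and says nothing of the error left at the second. For this step the rule yields 6.5 kcal/mol plus 2.7 kcal/mol, that is 9.2 kcal/mol; the value computed at B3LYP-D3(BJ)/def2-SVP is 8.0 kcal/mol, a gap of 1.2 kcal/mol, inside the margin.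

How often such an estimate holds was counted on some computed cases of the class; for further cases it may hold less often.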